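`C[C@@H:3]1[CH2:8][C:6]([N+](=O)[O-])=[N:4]1>>C/[CH:3]=[N:4]/[C:6]([N+](=O)[O-])=[CH2:8]`

`C[C@@H:3]1[CH2:8][C:6](CC#N)=[N:4]1>>C/[CH:3]=[N:4]/[C:6](CC#N)=[CH2:8]`

The pair shown is made of two reactions of a single class: from left to right as drawn, a four-electron ring opening of a 1-azetine each time.

The nitro member has a nitro group on C6 where the cyanomethyl member has a cyanomethyl group, and that is the single change between the two drawings. The left-hand side of each reaction is one molecule with a four-membered ring. Its ring atoms run C3, C8, C6, N4, and C3 carries a methyl group. The right-hand side is an open chain, with C8 as a methylene end. The bond C8-C3 is gone on the right-hand side. C8-C6 and N4-C3 are single on the left-hand side and double on the right-hand side, and C6-N4 is double on the left-hand side and single on the right-hand side. On both sides the changed group sits directly on C6, an atom whose bonds change. The nitro group is attached through its nitrogen, the cyanomethyl group through its methylene carbon, which bears the cyano group.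

What is compared throughout is the electronic reaction energy at B3LYP-D3(BJ)/def2-SVP; structures are not part of the comparison: reactants and products are the gas-phase ones in both media; both reaction energies are defined alike: the difference between the reactant and the product, each at its lowest located minimum, with the left-hand side subtracted; a difference of 1.0 kcal/mol or less is too close to call; above that, the lower reaction energy is the more negative or less positive one.

For the reaction energy in the gas phase the calculation returns -10.3 kcal/mol for the nitro member and -7.5 kcal/mol for the cyanomethyl member; the two differ by 2.8 kcal/mol, with the nitro member the lower.

The reaction energies in a conductor-like polarizable continuum model of toluene are -9.2 kcal/mol (the nitro member) and -7.0 kcal/mol (the cyanomethyl member); the nitro member's reaction energy is the lower of the two, by 2.2 kcal/mol.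

The cyanomethyl member's reaction energy less the nitro member's equals the energy of an exchange on paper, in which the cyanomethyl member's reaction runs forwards and the nitro member's backwards.

Between the gas phase and the conductor-like model of toluene the shifts in reaction energy are +1.1 kcal/mol for the nitro member, +0.5 kcal/mol for the cyanomethyl member; with its sign, the difference is +2.8 kcal/mol before and +2.2 kcal/mol after the change, 0.6 kcal/mol apart.

For this class the count runs over 313 pairs, which draw on 264 reactions: by size, reaction energies shift by 0.5 kcal/mol in the median and differences change by 0.2 kcal/mol; eight in ten differences change by no more than 0.5 kcal/mol; 232 pairs can be ranked in the gas phase, and in the conductor-like model of toluene the ranking is unchanged in 225, reversed in none and lost, as too close, in 7; this pair was itself counted.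

If a further pair from the class is to be judged, carry the difference in the gas phase over unchanged; eight times out of ten the difference in the conductor-like model of toluene lies within 0.5 kcal/mol of that; the lower member stays the lower in 225 of 232 pairs that can be ranked; the 0.2 kcal/mol of a difference compares with 0.5 kcal/mol for a reaction energy on its own: at least double; the accuracy of the continuum model is not what these counts test.

The rule, applied to this pair, misses by 0.6 kcal/mol, outside the 0.5 kcal/mol allowed; and the nitro member keeps the lower reaction energy from the gas phase to the conductor-like model of toluene.

How often such an estimate holds was counted on some computed cases of the class; for further cases it may hold less often.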